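`C/[N:6]=[C:9](\C)[O:1][c:4]1ccc(-c2ncco2)cc1`

On seeing the two structures, the forecaster thought of the ring carbon C4 above all. The step as drawn is `C/[N:6]=[C:9](\C)[O:1][c:4]1ccc(-c2ncco2)cc1>>C[N:6]([C:9](C)=[O:1])[c:4]1ccc(-c2ncco2)cc1`. The step drawn here, read from left to right, is a Chapman rearrangement.

Read the left side from the ring. C4 is the ring carbon that bears O1, and the carbon across the benzene ring from it bears an oxazole ring. O1 is joined to C9, C9 carries a methyl group and a double bond to N6, and N6 carries the other methyl group. On the right side the benzene ring, the oxazole ring and both methyl groups are all still there, but C4 now sits on N6. So the C4-O1 bond breaks and the C4-N6 bond forms. O1-C9 rises to a double bond and C9-N6 drops to a single bond, which leaves C9 as an amide carbon with O1 as its carbonyl oxygen.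

The forecaster pictured one single shift, with C4 bridging O1 and N6 on the way across. The forecaster reasoned that the lone pair on N6 would attack C4 while O1 departed, much like a substitution on the ring carried out inside one molecule. It reasoned that negative charge should gather on the ring, and that the oxazole ring should help somewhat. The forecaster argued that the bridged arrangement would force poor orbital alignment, and it expected the shift to be slow in the gas phase. The forecaster judged that this poor alignment should set the height of the barrier, with the oxazole ring taking only a small part off it.

For the look of the transition state, the forecaster thought the product should lie well below the starting material, but it reasoned that the single shift should still keep things roughly symmetric. The forecaster concluded that the transition state would be central. It expected the breaking C4-O1 bond to be stretched well past a normal length, and it expected the forming C4-N6 bond to be still long. The forecaster guessed that C4-O1 would be slightly shorter than C4-N6 at that point.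

Now to the computed side. The saddle point linking the two minima carries a single imaginary frequency of 572i cm-1. What follows is electronic energy at ωB97M-V/def2-TZVP on geometries from B3LYP-D3(BJ)/def2-SVP in the gas phase wherever nothing else is named, with each barrier counted from the minimum at the reactant end of the path.

First the climb itself. With the saddle point and the minima on both sides kept as optimised at B3LYP-D3(BJ)/def2-SVP, the barrier in electronic energy above the minimum at the reactant end of the path in the gas phase comes to 38.7 kcal/mol at B3LYP-D3(BJ)/def2-SVP, 39.1 kcal/mol at B3LYP-D3(BJ)/6-31G(d), 42.2 kcal/mol at M06-2X/6-31G(d), 38.7 kcal/mol at ωB97X-D/def2-TZVP and 38.6 kcal/mol at ωB97M-V/def2-TZVP. The blind forecast of 42.0 kcal/mol for the barrier in electronic energy above the minimum at the reactant end of the path at ωB97M-V/def2-TZVP//B3LYP-D3(BJ)/def2-SVP in the gas phase came out 3.4 kcal/mol too high.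

A synthetic chemist will ask next about the surrounding medium. Going from the gas phase to the SMD (solvation model based on density) continuum model of toluene at B3LYP-D3(BJ)/def2-SVP, in electronic energy, lowers the barrier, counted from the reactant at its lowest located minimum, by 2.5 kcal/mol. Going from the gas phase to the SMD (solvation model based on density) continuum model of acetonitrile at B3LYP-D3(BJ)/def2-SVP, in electronic energy, lowers the barrier, counted from the reactant at its lowest located minimum, by 4.5 kcal/mol.

The step as a whole comes with a reaction energy in electronic energy between the minima at the two ends of the path at ωB97M-V/def2-TZVP//B3LYP-D3(BJ)/def2-SVP in the gas phase that comes to -17.6 kcal/mol.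

Now the geometry around the ring carbon. The optimised structures at the two ends have C4-O1 measuring 1.38 Å at the reactant end of the path on one side and C4-N6 measuring 1.42 Å at the product end of the path on the other. The saddle point has C4-N6 measuring 1.79 Å at the transition state. The forecast of 1.95 Å for C4-N6 came out 0.16 Å too long. On the oxygen side, the same structure has C4-O1 measuring 1.66 Å. The forecast of 1.85 Å for C4-O1 came out 0.19 Å too long.

Lengths give the shape, and the electrons come next. The bond orders are of Wiberg's kind, in the IAO basis and the charges are IAO charges, at B3LYP-D3(BJ)/def2-SVP. The two bonds at the ring carbon show a C4-N6 bond order of 0.54 at the transition state and a C4-O1 bond order of 0.61. Inside the O1-C9-N6 unit, the calculation has an O1-C9 bond order of 1.25 and a C9-N6 bond order of 1.56.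

Charge on the three atoms at the centre of the change is worth a look as well. N6 carries -0.33 e on N6 at the reactant end of the path and -0.21 e on N6 at the transition state. O1 carries -0.32 e on O1 at the reactant end of the path and -0.38 e on O1 at the transition state. C4 carries 0.21 e on C4 at the reactant end of the path and 0.25 e on C4 at the transition state.

How far has each bond come by the top of the climb? C4-N6 has made 51% of its change in bond order, and C4-O1 has made 39% of its change in bond order. On average the two forming and breaking bonds stand at 45% of their change in bond order. Along the path the bonds change in one stage. On the look of the transition state, the blind forecast that the transition state would be central holds: the saddle point is central.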